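`FC(F)(F)[C:6]1=[CH:9][C@@H:4](C2CC2)[O:7]1>>FC(F)(F)[C:6](/[CH:9]=[CH:4]/C1CC1)=[O:7]`

`C[Si](C)(C)[C@H:4]1[CH:9]=[C:6](C(F)(F)F)[O:7]1>>C[Si](C)(C)/[CH:4]=[CH:9]/[C:6](C(F)(F)F)=[O:7]`

Read from left to right, both reactions drawn here are of one class: each is a four-electron ring opening of a 2H-oxete.

Same in both the cyclopropyl member and the trimethylsilyl member: a four-membered ring of one oxygen and three carbons, with a trifluoromethyl group on one of the ring carbons. Going round the ring by label, O7 is bonded to C4 and C6. C6 carries the trifluoromethyl group and a double bond to C9, and C9 is joined to C4 by a single bond. C9 and C4 each have one hydrogen. The drawn change is also shared: O7-C4 breaks and the ring opens. No new bond appears between atoms that start out unbonded. O7-C6 rises to a double bond, C9-C4 rises to a double bond, and C6-C9 drops to a single bond. The one group that changes is the other substituent on C4: a cyclopropyl ring in the cyclopropyl member, attached through one of its carbons, and a trimethylsilyl group in the trimethylsilyl member, attached through silicon. It stands directly on a reacting atom, the carbon where O7-C4 breaks. Each product is an open-chain trifluoromethyl ketone with C6 as the carbonyl carbon, and its C9-C4 double bond is drawn trans, with the varied group still on C4.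

The numbers compared are barriers at B3LYP-D3(BJ)/def2-SVP in the gas phase; one set of geometries, from B3LYP-D3(BJ)/def2-SVP, serves both kinds of energy, and the harmonic frequencies come from there too; two barriers that lie 1.0 kcal/mol or less apart count as too close to call; the two barriers have one kind of zero: the reactant at its lowest located minimum; the zero-point-corrected energy is the electronic energy plus the zero-point energy of the harmonic vibrations. In electronic energy, the cyclopropyl member has a barrier of 17.5 kcal/mol and the trimethylsilyl member one of 25.5 kcal/mol; between the two lies a gap of 8.0 kcal/mol, the cyclopropyl member being the lower. The barriers in the zero-point-corrected energy are 16.0 kcal/mol for the cyclopropyl member and 23.9 kcal/mol for the trimethylsilyl member, a gap of 7.9 kcal/mol with the cyclopropyl member as the lower. The change from electronic energy to the zero-point-corrected energy moves the cyclopropyl member's barrier by -1.5 kcal/mol and the trimethylsilyl member's by -1.6 kcal/mol: the gap (the trimethylsilyl member's barrier less the cyclopropyl member's) goes from +8.0 kcal/mol to +7.9 kcal/mol and so moves by 0.1 kcal/mol. Across 368 counted pairs of 264 reactions in this class, a single barrier moves by a median of 1.8 kcal/mol, the gap of a pair by a median of 0.1 kcal/mol, signs left aside; eight of ten gaps keep within 0.3 kcal/mol; among the 296 pairs with a called gap in electronic energy the order is the same in the zero-point-corrected energy for 291, the other way round for none and too close to call for 5; the count holds this pair too. As for a further pair of this class, what the gap is in electronic energy serves as the estimate in the zero-point-corrected energy, and 0.3 kcal/mol is what eight of ten keep within; a single barrier is another matter: its median move, 1.8 kcal/mol, is at least twice the gap's, 0.1 kcal/mol; none of these numbers says how accurate the harmonic treatment is. This pair's gap moves by 0.1 kcal/mol, within the 0.3 kcal/mol that eight of ten keep; the cyclopropyl member has the lower barrier in electronic energy and in the zero-point-corrected energy alike: the order holds.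

How often such an estimate holds was counted on some computed cases of the class; for further cases it may hold less often.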